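`[CH:1]#[N+:8][NH-:3].N#Cc1cccc([C:9]#[CH:4])c1>>N#Cc1cccc(-[c:9]2[nH:3][n:8][cH:1][cH:4]2)c1`

`[CH:1]#[N+:8][NH-:3].Fc1c(F)c(F)c([C:9]#[CH:4])c(F)c1F>>Fc1c(F)c(F)c(-[c:9]2[nH:3][n:8][cH:1][cH:4]2)c(F)c1F`

Each of the two reactions drawn here, read from left to right, is a 1,3-dipolar cycloaddition of a nitrile imine to an alkyne.

The single change between the two: the aryl group on C9, a 3-cyanophenyl ring in the 3-cyanophenyl member and a pentafluorophenyl ring in the pentafluorophenyl member. Everything else in the two drawings is identical.

Both members use the parent nitrile imine. C1 carries one hydrogen and is triply bonded to N8, which bears the formal plus charge. N8 is bonded to N3, which carries one hydrogen and bears the formal minus charge. The other molecule is a terminal alkyne with the triple bond C4-C9: C4 carries a hydrogen, C9 the aryl ring.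

In both members two bonds form, C1-C4 and N3-C9, and no bond breaks as drawn. C1-N8 and C4-C9 are triple bonds in the reactants and ring bonds in the products.

Note on position: the varied group sits directly on C9, a reacting atom. C9 is one end of the new bond N3-C9. In the 3-cyanophenyl member the cyano group stands meta to the ring carbon bonded to C9. In the pentafluorophenyl member fluorines occupy all five remaining ring positions, two of them flanking that carbon.

Each product is a pyrazole, a ring of five atoms: N3, N8, C1, C4, C9. The aryl group stands on C9, next to N3, which carries its hydrogen; C1 and C4 carry one hydrogen each.

The kind of energy and the level stay the same throughout: electronic energy, at B3LYP-D3(BJ)/def2-SVP; a gap is called only where it is larger than 1.0 kcal/mol; the two barriers have the same kind of zero: the separated molecules; the energies in both media rest on the geometries optimised in the gas phase.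

In the gas phase one finds a barrier of 4.5 kcal/mol for the 3-cyanophenyl member and of 3.7 kcal/mol for the pentafluorophenyl member, a gap of 0.8 kcal/mol: too close to call.

In a conductor-like polarizable continuum model of acetonitrile the calculation gives 7.0 kcal/mol for the 3-cyanophenyl member and 5.9 kcal/mol for the pentafluorophenyl member: the two lie 1.1 kcal/mol apart, and the pentafluorophenyl member has the lower barrier.

The change from the gas phase to the conductor-like model of acetonitrile moves the 3-cyanophenyl member's barrier by +2.5 kcal/mol and the pentafluorophenyl member's by +2.2 kcal/mol; the gap between the two, counted as the pentafluorophenyl member's barrier less the 3-cyanophenyl member's, changes from -0.8 kcal/mol to -1.1 kcal/mol, by 0.3 kcal/mol.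

Over 83 counted pairs, made of 97 reactions of this class, a barrier's move has a median size of 2.0 kcal/mol, a gap's move one of 0.3 kcal/mol, and eight of ten gaps move by no more than 0.8 kcal/mol; taken over the 36 pairs whose gap is called in the gas phase: the same order in the conductor-like model of acetonitrile in 30, the other order in none, too close to call in 6; this pair is among those counted.

Turning to a further pair of the class, the estimate of the gap in the conductor-like model of acetonitrile is the gap in the gas phase, to within 0.8 kcal/mol in eight cases of ten; a barrier by itself moves by 2.0 kcal/mol in the median, at least twice as far as a gap (0.3 kcal/mol); how true the continuum model is lies outside these numbers.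

This pair's gap moves by 0.3 kcal/mol, within the allowance of 0.8 kcal/mol; too close to call in the gas phase, the pair's order is called in the conductor-like model of acetonitrile: the pentafluorophenyl member has the lower barrier.

How often such an estimate holds was counted on some computed cases of the class; for further cases it may hold less often.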